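What could the forecaster see? The structures, the bonds that change, the level and the medium. What could it not see? Any number of the calculation. I start from the same place, with the step itself: `COC[C:2]1=[CH:5][C:3](=O)[C@H:8]1F>>COC/[C:2]([CH:5]=[C:3]=O)=[CH:8]/F`.

The step drawn here, read from left to right, is an electrocyclic ring opening of a cyclobutenone to a vinylketene.

I read the reactant first. It has a four-membered ring. C2 carries the methoxymethyl group. C8 carries the fluorine and one hydrogen. C3 carries the carbonyl oxygen. C2 and C5 share the ring double bond. Those are the drawn facts, and I commit to them before anything else.

Now the changes. C3-C8 breaks. C3-C5 rises to a double bond. C2-C8 rises to a double bond. C5-C2 drops to a single bond. So one bond breaks and three others change order. I can read all of that off the drawing. The energy I cannot read off, so I follow the forecaster's reasoning.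

What should the groups do? The forecaster judged the methoxymethyl group a spectator. The forecaster reasoned that the fluorine on C8 would rotate inward, toward the breaking bond. It reasoned that the hydrogen on C8 would rotate outward. The filled orbitals of the fluorine should press against the developing pi system. That repulsion should lift the barrier. The forecaster expected a barrier above that of the unsubstituted ring.

What should the breaking bond look like at the top? The forecaster expected C3-C8 to be stretched past a normal single bond at the transition state.

And where should the transition state sit on the path? The forecaster pictured a bond only partly broken in a ring already twisted. It expected the transition state to sit in the middle of the path.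

That is the whole forecast, and I add no guess of my own. Now I turn to the calculation.

Energies are given in free energy (harmonic, 1 M) at PBE0-D3(BJ)/def2-SVP//B3LYP-D3(BJ)/def2-SVP in the gas phase, unless something else is named, and a barrier is counted from the reactant at its lowest located minimum. The path has a single stage.

I take the height of the climb next. The calculation gives a 34.3 kcal/mol barrier in free energy (harmonic, 1 M) above the reactant at its lowest located minimum at PBE0-D3(BJ)/def2-SVP//B3LYP-D3(BJ)/def2-SVP in the gas phase.

The blind forecast of 37.0 kcal/mol for the barrier in free energy (harmonic, 1 M) above the reactant at its lowest located minimum at PBE0-D3(BJ)/def2-SVP//B3LYP-D3(BJ)/def2-SVP in the gas phase was 2.7 kcal/mol too high.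

I note the balance of the step as well. The two ends differ by a reaction energy of -5.1 kcal/mol in free energy (harmonic, 1 M) between the separate, relaxed molecules of the two sides at PBE0-D3(BJ)/def2-SVP//B3LYP-D3(BJ)/def2-SVP in the gas phase.

Now the geometry, starting with the one bond that breaks. The optimised structures have C3-C8 at 1.57 Å at the reactant end of the path and C3-C8 at 2.13 Å at the transition state.

The forecast of 2.15 Å for C3-C8 was 0.02 Å too long, which counts as a hit.

I want the electrons next. Bond orders are Wiberg bond orders in the IAO basis and charges are IAO charges, at B3LYP-D3(BJ)/def2-SVP.

I set the two ends of the breaking bond side by side, one atom at a time. On the carbonyl side I find C3 with a charge of 0.36 e at the reactant end of the path and C3 with a charge of 0.40 e at the transition state. On the fluorine side I find C8 with a charge of 0.13 e at the reactant end of the path and C8 with a charge of 0.05 e at the transition state.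

Last question: how far has each bond come at the top? The breaking bond shows a bond order of 0.40 for C3-C8. The two bonds that end up double show a bond order of 1.34 for C3-C5 and a bond order of 1.30 for C2-C8. The bond that ends up single shows a bond order of 1.38 for C5-C2.

C3-C8 stands at 59% of its change in bond order.

The blind forecast that the transition state would be central holds: the transition state is central.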